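Two bonds form in `C[C:3](C#N)=[N+:4]=[N-:9].C/[CH:1]=[N:5]/C>>C[C@@:3]1(C#N)[N:4]=[N:9][N:5](C)[C@@H:1]1C`: C3-C1 and N9-N5. In the same step, C3-N4 drops to a single bond, and C1-N5 drops to a single bond. As drawn, from left to right, this step is a 1,3-dipolar cycloaddition of a diazo compound to an imine.

Take the partners one at a time, as drawn. In the diazo compound `C[C:3](C#N)=[N+:4]=[N-:9]`, C3 carries a methyl group and a cyano group, while N4 holds a formal plus charge and N9 a formal minus charge. In the imine `C/[CH:1]=[N:5]/C`, C1 carries a methyl group and a hydrogen, and N5 carries a methyl group. Joining C3 to C1 and N9 to N5 closes a five-membered ring in `C[C@H:1]1[N:5](C)[N:9]=[N:4][C@@:3]1(C)C#N`, running C3, N4, N9, N5, C1. That product has no formal charges left, and C3 now holds the methyl group, the cyano group, N4 and C1.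

At the saddle point, the reacting atoms form a ring of five atoms. The saddle point and the minima on both sides were optimised at B3LYP-D3(BJ)/def2-SVP, and each other level here is a single point on those structures.

Anyone planning this step has three questions. How high is the barrier? What is the reaction energy? And how far does each number move once the level changes?

The place to begin is the level of the optimisation. The level is B3LYP-D3(BJ)/def2-SVP in the gas phase, the energies are given in electronic energy and a barrier is counted from the separated molecules, unless something else is named. The calculation finds a 19.6 kcal/mol barrier above the separated molecules, in electronic energy at B3LYP-D3(BJ)/def2-SVP in the gas phase. For the step as a whole, the balance stands at a reaction energy of -23.0 kcal/mol between the separate, relaxed molecules of the two sides, in electronic energy at B3LYP-D3(BJ)/def2-SVP in the gas phase.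

Now take M06-2X/def2-TZVP, the first of the single points. It returns a 24.2 kcal/mol barrier above the separated molecules, in electronic energy at M06-2X/def2-TZVP//B3LYP-D3(BJ)/def2-SVP in the gas phase. What shift is that against the level of the optimisation? Going from B3LYP-D3(BJ)/def2-SVP to M06-2X/def2-TZVP//B3LYP-D3(BJ)/def2-SVP, in electronic energy in the gas phase, raises the barrier, counted from the separated molecules, by 4.6 kcal/mol. The balance of the step comes out as a reaction energy of -23.6 kcal/mol between the separate, relaxed molecules of the two sides, in electronic energy at M06-2X/def2-TZVP//B3LYP-D3(BJ)/def2-SVP in the gas phase.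

The second single point is ωB97M-V/def2-TZVP. Here the calculation arrives at a 22.3 kcal/mol barrier above the separated molecules, in electronic energy at ωB97M-V/def2-TZVP//B3LYP-D3(BJ)/def2-SVP in the gas phase. The balance of the step comes to a reaction energy of -27.5 kcal/mol between the separate, relaxed molecules of the two sides, in electronic energy at ωB97M-V/def2-TZVP//B3LYP-D3(BJ)/def2-SVP in the gas phase. And the shift in the barrier? Going from B3LYP-D3(BJ)/def2-SVP to ωB97M-V/def2-TZVP//B3LYP-D3(BJ)/def2-SVP, in electronic energy in the gas phase, raises the barrier, counted from the separated molecules, by 2.7 kcal/mol.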